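Groups at the reacting atoms, read straight off the drawing: `CC[C+]([CH:3]=[CH2:7])[C:2](CC)=[CH2:9]>>CCC1=[C:2](CC)[CH2:9][CH2:7][CH+:3]1`. The step drawn here, read from left to right, is a 4 pi electrocyclic ring closure of a pentadienyl cation.

Start with the reactant, `CC[C+]([CH:3]=[CH2:7])[C:2](CC)=[CH2:9]`. It is an open chain of five carbons with the formal positive charge on the middle carbon, which carries no label in the drawing. That middle carbon bears an ethyl group and sits between two carbon-carbon double bonds. On one side is C3, which carries one hydrogen and is double-bonded to C7. On the other side is C2, which carries another ethyl group and is double-bonded to C9. C7 and C9 are the two ends of the chain, and each is a bare methylene end with two hydrogens and no substituent. So the cation has two ethyl groups, one on the middle carbon and one on C2, while the C3 side has hydrogen alone. Every atom in it is carbon or hydrogen.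

Now the bonds. The two chain ends join: C7-C9 forms. C3-C7 drops to a single bond, and C2-C9 drops to a single bond. Nothing breaks as drawn, and no atom enters or leaves, so one cation turns into an isomeric cation.

The product, `CCC1=[C:2](CC)[CH2:9][CH2:7][CH+:3]1`, is a five-membered ring closed by the new bond. A new double bond joins C2 to the carbon that held the charge in the reactant, each of these two ring carbons bears an ethyl group, and the formal positive charge now stands on C3, which bears one hydrogen.

The geometries come from B3LYP-D3(BJ)/def2-SVP; the barriers, electronic energies in the gas phase, count from the reactant at its lowest located minimum. The barrier of this step: 5.4 kcal/mol at B3LYP/def2-SVP; 5.0 kcal/mol at B3LYP-D3(BJ)/def2-SVP; the move, -0.4 kcal/mol. For that change the class's median is -1.3 kcal/mol over 188 steps computed alike; eight of ten lie between -2.4 kcal/mol and -0.2 kcal/mol; this step lies inside that span. In eight of ten or more of these steps the class's median, added to the barrier at B3LYP/def2-SVP, gave the barrier at B3LYP-D3(BJ)/def2-SVP to within 1.1 kcal/mol: on a next step of the class computed alike allow for that much. On this step itself 5.4 kcal/mol with the median added gives 4.1 kcal/mol, 0.9 kcal/mol from the 5.0 kcal/mol at B3LYP-D3(BJ)/def2-SVP: within that allowance; with nothing added the two barriers lie 0.4 kcal/mol apart; this step is itself among the 188 steps counted.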